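Start with what the forecaster could see, and what not. It had the two drawn molecules, the product, the list of bonds that change, and the method to be used. It had no energy, no length and no bond order from any calculation. You are in the same position for the next few minutes, so look at the drawings with me.

Here is the whole step with its labels: `C1CC1[N+:1](=[CH2:6])[O-:9].FC(F)(F)[C:7]#[CH:2]>>FC(F)(F)[C:7]1=[CH:2][O:9][N:1](C2CC2)[CH2:6]1`. To fix the names, partner A is `[CH2:6]=[N+:1]([O-:9])C1CC1`, which bears N1, C6 and O9, and partner B is `[CH:2]#[C:7]C(F)(F)F`, which bears C2 and C7. What can you read off the page? In partner A, N1 carries a formal positive charge, the cyclopropyl group and a double bond to the methylene carbon C6. O9 sits on N1 with a formal negative charge. In partner B, C7 bears the trifluoromethyl group and C2 is the end that carries a hydrogen. Two new bonds are needed: C6-C7 forms and O9-C2 forms. The product is a ring of five atoms in which the trifluoromethyl group stands on the carbon next to the ring methylene.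

Now the forecast. The forecaster reasoned that the trifluoromethyl group would leave C2 as the carbon most open to a nucleophilic partner. It reasoned that the oxygen should be the more nucleophilic end of partner A. The forecaster therefore expected O9-C2 to be the shorter of the two forming bonds at the saddle point, and it expected C6-C7 to be the longer one. On the barrier, the forecaster thought that the electronic part should be small for such a pairing, and that bringing two molecules together would add an entropic cost on top. It also argued that a triple bond should react somewhat less readily than a double bond, which would keep the value from going further down. Finally, the forecaster pictured both forming bonds as still long and the triple bond as only slightly bent, so it expected an early transition state.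

What does the optimised saddle point look like? The reacting atoms form a ring of five atoms there, and the structure has a single imaginary frequency of 369i cm-1. Take the carbon-carbon contact to begin with: the calculation finds a C6-C7 distance of 2.18 Å at the transition state. On this distance, the forecast of 2.32 Å for C6-C7 is 0.14 Å longer than the calculated value and counts as a hit. And the contact from oxygen? The same structure shows an O9-C2 distance of 2.09 Å. The forecast of 2.12 Å for O9-C2 is 0.03 Å longer than the calculated value and counts as a hit.

How far have these bonds come? You need a convention here: charges are IAO charges and bond orders are Wiberg bond orders in the IAO basis, at B3LYP-D3(BJ)/def2-SVP. By that measure, the bond order of C6-C7 at the transition state, 0.33, and that of O9-C2, 0.33, are about the same. Set against the whole change of each bond, on average the two forming bonds stand at 30% of their change in bond order at the transition state. As to where the saddle point lies on the path, the blind forecast that the transition state would be early holds: the transition state is early.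

That leaves the height of the climb. One convention again, said once: unless something else is named, an energy here is a free energy (harmonic, 1 M) at ωB97M-V/def2-TZVP on geometries from B3LYP-D3(BJ)/def2-SVP in the gas phase, and a barrier is counted from the separated molecules. What do the two partners pay to reach this geometry, and what do they get back? In the calculation, the 10.6 kcal/mol of electronic energy to distort partner A, the 9.9 kcal/mol of electronic energy to distort partner B and the electronic interaction energy of -17.7 kcal/mol between them add up to the barrier of 2.8 kcal/mol in electronic energy above the separated molecules at B3LYP-D3(BJ)/def2-SVP in the gas phase. How does the free-energy value depend on the method used for the energy? The answer is that keeping the structures of the saddle point and of the minima on both sides as B3LYP-D3(BJ)/def2-SVP gave them, the barrier in free energy (harmonic, 1 M) above the separated molecules in the gas phase is 13.5 kcal/mol at B3LYP-D3(BJ)/def2-SVP, 13.1 kcal/mol at B3LYP-D3(BJ)/6-31G(d), 17.0 kcal/mol at M06-2X/6-311+G(d,p), 15.8 kcal/mol at PBE0-D3(BJ)/def2-TZVP and 18.0 kcal/mol at ωB97M-V/def2-TZVP. For the barrier, then, the blind forecast of 22.0 kcal/mol for the barrier in free energy (harmonic, 1 M) above the separated molecules at ωB97M-V/def2-TZVP//B3LYP-D3(BJ)/def2-SVP in the gas phase lies 4.0 kcal/mol over the calculated value.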